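The question: how high is the barrier of this step, and how far does the number depend on the way it is quoted? In `CC(C)/[CH:2]=[S+:8]/[O-:5].CC[C:6](C)=[CH2:1]>>CC[C@@:6]1(C)[O:5][S:8][C@H:2](C(C)C)[CH2:1]1`, C2 bears an isopropyl group and one hydrogen and is double-bonded to S8, which bears O5; on the alkene, C1 is a terminal methylene and C6 bears a methyl and an ethyl group.

The step drawn here, read from left to right, is a 1,3-dipolar cycloaddition of a sulfine (a thiocarbonyl oxide) to an alkene.

Two bonds form, C2-C1 and O5-C6, and they close a ring of five atoms: C1, C2, S8, O5 and C6. C2-S8 drops to a single bond, and so does C1-C6. At the transition state the reacting atoms are arranged endo, with methyl as the reference group.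

The forecaster reasoned that the barrier would come from bending both partners toward each other and from distorting the sulfine. A weak carbon-sulfur pi bond should make the sulfine reactive. Alkyl groups on both partners should add a cost, and the unactivated alkene should add to it. The forecaster judged that the barrier would exceed that of a monosubstituted alkene, but it judged that the step would stay possible. The forecaster reasoned that a carbon-carbon pi bond and a weak carbon-sulfur pi bond would give way to two new sigma bonds. Relief of the dipole's charge separation should help, and the forecaster concluded that the step would run strongly downhill.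

Barriers are counted from the separated molecules; unless something else is named they are given in electronic energy, in the gas phase, at ωB97M-V/def2-TZVP//B3LYP-D3(BJ)/def2-SVP. For the saddle point the calculation gives a 16.9 kcal/mol barrier in electronic energy above the separated molecules at ωB97M-V/def2-TZVP//B3LYP-D3(BJ)/def2-SVP in the gas phase. The blind forecast of 22.0 kcal/mol for the barrier in electronic energy above the separated molecules at ωB97M-V/def2-TZVP//B3LYP-D3(BJ)/def2-SVP in the gas phase was 5.1 kcal/mol too high.

Now the kinds of energy, beginning from that electronic value. Next in the series stands an 18.2 kcal/mol barrier in electronic energy with zero-point energy above the separated molecules at ωB97M-V/def2-TZVP//B3LYP-D3(BJ)/def2-SVP in the gas phase. The enthalpy counterpart is a 17.7 kcal/mol barrier in enthalpy above the separated molecules at ωB97M-V/def2-TZVP//B3LYP-D3(BJ)/def2-SVP in the gas phase. The free energy brings a 31.1 kcal/mol barrier in free energy (harmonic, 1 atm) above the separated molecules at ωB97M-V/def2-TZVP//B3LYP-D3(BJ)/def2-SVP in the gas phase. The treatment of the low modes leads to a 31.8 kcal/mol barrier in free energy (low modes after Grimme, 1 atm) above the separated molecules at ωB97M-V/def2-TZVP//B3LYP-D3(BJ)/def2-SVP in the gas phase.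

The standard state of a free energy fixes the pressure or concentration to which every species is referred, and for dissolved species that reference is a set concentration instead of a set pressure. On the molar scale the harmonic treatment gives a 29.2 kcal/mol barrier in free energy (harmonic, 1 M) above the separated molecules at ωB97M-V/def2-TZVP//B3LYP-D3(BJ)/def2-SVP in the gas phase. With the low modes after Grimme the figure is a 29.9 kcal/mol barrier in free energy (low modes after Grimme, 1 M) above the separated molecules at ωB97M-V/def2-TZVP//B3LYP-D3(BJ)/def2-SVP in the gas phase.

Now the level of theory, on the same geometries. The barrier in electronic energy above the separated molecules in the gas phase, always with the saddle point and the minima on both sides as optimised at B3LYP-D3(BJ)/def2-SVP, comes to 6.5 kcal/mol at B3LYP-D3(BJ)/def2-SVP, 9.6 kcal/mol at M06-2X/6-31G(d), 13.9 kcal/mol at ωB97X-D/6-311+G(d,p), 19.4 kcal/mol at ωB97X-D/def2-TZVP and 16.9 kcal/mol at ωB97M-V/def2-TZVP. Measured against the level of the geometries, going from B3LYP-D3(BJ)/def2-SVP to M06-2X/6-31G(d)//B3LYP-D3(BJ)/def2-SVP, in electronic energy in the gas phase, raises the barrier, counted from the separated molecules, by 3.1 kcal/mol. By the same reckoning, going from B3LYP-D3(BJ)/def2-SVP to ωB97X-D/6-311+G(d,p)//B3LYP-D3(BJ)/def2-SVP, in electronic energy in the gas phase, raises the barrier, counted from the separated molecules, by 7.4 kcal/mol. Finally, going from B3LYP-D3(BJ)/def2-SVP to ωB97X-D/def2-TZVP//B3LYP-D3(BJ)/def2-SVP, in electronic energy in the gas phase, raises the barrier, counted from the separated molecules, by 12.9 kcal/mol.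

What remains is where the step leads, the ring product. The calculation finds a reaction energy in electronic energy between the minima at the two ends of the path at ωB97M-V/def2-TZVP//B3LYP-D3(BJ)/def2-SVP in the gas phase that comes to -32.3 kcal/mol. The same path has a reaction energy in electronic energy between the minima at the two ends of the path at B3LYP-D3(BJ)/def2-SVP in the gas phase that comes to -37.3 kcal/mol. The separate molecules give a reaction energy in electronic energy between the separate, relaxed molecules of the two sides at ωB97M-V/def2-TZVP//B3LYP-D3(BJ)/def2-SVP in the gas phase that comes to -38.7 kcal/mol. The blind forecast of -31.0 kcal/mol for the reaction energy in electronic energy between the separate, relaxed molecules of the two sides at ωB97M-V/def2-TZVP//B3LYP-D3(BJ)/def2-SVP in the gas phase was 7.7 kcal/mol too high.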